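What did the forecaster have in hand, and what was withheld? It had the drawn structures, the list of bonds that change, and the question. It had no energy, no length and no charge from the calculation. The reaction as drawn is `[CH:2]#[N+:6][CH2-:8].C/[CH:1]=[CH:5]/C=O>>C[C@@H:1]1[CH:2]=[N:6][CH2:8][C@H:5]1C=O`, and partner A is `[CH:2]#[N+:6][CH2-:8]`, which bears C2, N6 and C8, and partner B is `C/[CH:1]=[CH:5]/C=O`, which bears C1 and C5. Reading the drawing, C2-C1 forms and C8-C5 forms, so a five-membered ring with one nitrogen closes.

How did the reasoning go from there? The forecaster reasoned that the filled orbital of partner A would pair with the empty orbital of partner B, and that this pairing should keep the barrier low. It reasoned further that a start from the complex of the two partners should leave only a small climb to the saddle point. For the two new bonds the forecaster expected an uneven picture. The forecaster thought that C1 would carry the largest share of the empty orbital, so that C2 should stand closer to bonding at the saddle point. The forecaster judged C5 to be the weaker electrophilic end, so that the contact of C8 with C5 should be the longer one. A low barrier and a strong release of energy on ring closure should, in the forecaster's view, put the saddle point early.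

What has to be known before any of this can be weighed? That the saddle point is a genuine one. The optimised structure, with the aldehyde group s-trans to the reacting double bond beside it, has a single imaginary frequency of 346i cm-1, and along the path the bonds change in one stage.

Where does each forming bond stand there? For the contact at the methyl-bearing carbon, the saddle point shows a C2-C1 distance of 2.29 Å at the transition state. The forecast of 2.25 Å for C2-C1 came out 0.04 Å too short, which counts as a hit. For the contact at the carbon that bears the aldehyde group, the geometry has a C8-C5 distance of 2.65 Å. On this second distance, the forecast of 2.55 Å for C8-C5 came out 0.10 Å too short, which counts as a hit. At the far end of the path the ring holds a C2-C1 distance of 1.52 Å at the product end of the path and a C8-C5 distance of 1.56 Å.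

Lengths alone do not tell how far the bonding has come, and a measure must be fixed: charges are IAO charges and bond orders are Wiberg bond orders in the IAO basis, at B3LYP-D3(BJ)/def2-SVP. By that measure, C2-C1 has covered 29% of the way to its product bond order at the transition state, and C8-C5 has covered 16% of the way to its product bond order. On average the two forming bonds stand at 23% of their change in bond order. As to the position of the saddle point along the path, the blind forecast that the transition state would be early holds: the saddle point is early.

How does charge move between the partners? In the calculation, partner A has given up 0.18 e of charge at the transition state, and partner B has taken up 0.18 e of charge at the transition state.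

How high is the climb, and counted from where? The convention comes before any value: unless something else is named, an energy here is an enthalpy at ωB97M-V/def2-TZVP on geometries from B3LYP-D3(BJ)/def2-SVP in the gas phase, and a barrier is counted from the complex of the two partners. What lies at the end of the path? The ring closure comes with a reaction energy in enthalpy between the minima at the two ends of the path at ωB97M-V/def2-TZVP//B3LYP-D3(BJ)/def2-SVP in the gas phase that comes to -63.4 kcal/mol. How much does the answer for the climb depend on the functional? Computed five ways, the barrier in enthalpy above the complex of the two partners in the gas phase, always with the saddle point and the minima on both sides as optimised at B3LYP-D3(BJ)/def2-SVP, comes to 6.2 kcal/mol at B3LYP-D3(BJ)/def2-SVP, 7.1 kcal/mol at M06-2X/6-311+G(d,p), 4.6 kcal/mol at PBE0-D3(BJ)/def2-TZVP, 8.5 kcal/mol at ωB97X-D/def2-TZVP and 7.8 kcal/mol at ωB97M-V/def2-TZVP. Against the last of these values, the blind forecast of 8.0 kcal/mol for the barrier in enthalpy above the complex of the two partners at ωB97M-V/def2-TZVP//B3LYP-D3(BJ)/def2-SVP in the gas phase came out 0.2 kcal/mol too high, which counts as a hit.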